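I start with what is drawn. The diene is `C=CC(=C)Br`, with labels `Br[C:9]([CH:5]=[CH2:3])=[CH2:8]`. Bromine sits on C9, an inner carbon of the chain C3, C5, C9, C8. C3 and C8 are the two methylene ends. The other partner is `COC[CH:2]=[O:6]`. Its aldehyde carbon C2 carries a methoxymethyl group and is doubly bonded to O6.

Which bonds must change? C8-C2 forms. C3-O6 forms. C9-C5 rises to a double bond. C8-C9 drops to a single bond, C5-C3 drops to a single bond, and C2-O6 drops to a single bond. The product `COC[C@H]1CC(Br)=CCO1` is a six-membered ring with one oxygen in it. At the saddle point the reacting atoms form a ring of six atoms, and the arrangement is exo.

Now the view from the structures alone. The forecaster reasoned that bromine on the inner diene carbon would make the diene somewhat less willing to donate into the carbonyl group. It reasoned that the methoxymethyl group would not activate the carbonyl group. With no acid present, the forecaster expected a harder step than an all-carbon cycloaddition. For the reaction energy, the forecaster argued that trading two pi bonds for two sigma bonds should release energy. It thought that giving up the carbonyl pi bond would cost more than giving up an alkene pi bond.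

I need a convention now: energies are given in electronic energy at ωB97M-V/def2-TZVP//B3LYP-D3(BJ)/def2-SVP in the gas phase, unless something else is named, and a barrier is counted from the separated molecules. The saddle point stands as a 24.5 kcal/mol barrier in electronic energy above the separated molecules at ωB97M-V/def2-TZVP//B3LYP-D3(BJ)/def2-SVP in the gas phase. On the height, the blind forecast of 23.0 kcal/mol for the barrier in electronic energy above the separated molecules at ωB97M-V/def2-TZVP//B3LYP-D3(BJ)/def2-SVP in the gas phase lies 1.5 kcal/mol under the calculated value and counts as a hit. The blind forecast of -28.0 kcal/mol for the reaction energy in electronic energy between the separate, relaxed molecules of the two sides at ωB97M-V/def2-TZVP//B3LYP-D3(BJ)/def2-SVP in the gas phase lies 2.5 kcal/mol over the calculated value.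

Next I change the kind of energy, step by step. With vibrations counted, going from electronic energy to electronic energy with zero-point energy at B3LYP-D3(BJ)/def2-SVP in the gas phase raises the barrier, counted from the separated molecules, by 1.9 kcal/mol. One step on, going from electronic energy to enthalpy at B3LYP-D3(BJ)/def2-SVP in the gas phase raises the barrier, counted from the separated molecules, by 1.2 kcal/mol. Then comes a 38.7 kcal/mol barrier in free energy (harmonic, 1 atm) above the separated molecules at ωB97M-V/def2-TZVP//B3LYP-D3(BJ)/def2-SVP in the gas phase. The treatment of low modes after Grimme places each vibration's entropy between that of a harmonic oscillator and that of a free rotor, closer to the rotor the softer the vibration, while zero-point energy and enthalpy stay harmonic. With it I get a 39.9 kcal/mol barrier in free energy (low modes after Grimme, 1 atm) above the separated molecules at ωB97M-V/def2-TZVP//B3LYP-D3(BJ)/def2-SVP in the gas phase. Changing the standard state as well leaves a 38.0 kcal/mol barrier in free energy (low modes after Grimme, 1 M) above the separated molecules at ωB97M-V/def2-TZVP//B3LYP-D3(BJ)/def2-SVP in the gas phase.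

Last, the starting point of the count. The two partners form a complex, and from there the calculation finds a 27.0 kcal/mol barrier in electronic energy above the complex of the two partners at ωB97M-V/def2-TZVP//B3LYP-D3(BJ)/def2-SVP in the gas phase.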